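The step as drawn is `[O-][N+](c1cnc(n1CCOC(=O)/[CH:2]=[CH:1]/c1c(cccc1)OC)C)=O.[cH:4]1[cH:6][cH:7]o[cH:8]1>>c1c(c([C@H:1]2[C@H:2](C(OCCn3c(C)ncc3[N+](=O)[O-])=O)[C@H:8]3[CH:4]=[CH:6][C@@H:7]2O3)ccc1)OC`. On the alkene of the substrate, C1 carries an aryl ring with a methoxy group ortho to the alkene, and C2 carries the carbonyl carbon of an ester. The aryl ring and the ester are drawn trans across C1 and C2. The ester oxygen is joined through a two-carbon chain to a ring nitrogen of an imidazole that bears a nitro group and a methyl group. In the furan, C7 and C8 are the carbons bonded to the ring oxygen, each with one hydrogen and no other substituent, and C6 and C4 complete the ring.

The reaction is a Diels-Alder reaction.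

Comparing the two sides of the arrow, C1-C7 and C2-C8 form, and in the product the furan oxygen bridges C7 and C8. C1-C2, C7-C6 and C4-C8 each drop to a single bond, and C6-C4 turns into a double bond. C1 and C2 carry different groups, while C7 and C8 carry none. How long is each new bond at the saddle point, and which of them is the longer?

How high does the barrier lie, and where does the step finish in energy?

A neural network potential named OrbMol v2 supplied the geometries and energies. The potential approximates ωB97M-V with def2-TZVPD. Energies and geometries both include a correction from a small network taught on like steps at the potential's target DFT level. The scale is gas-phase electronic energy, from the separated molecules.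

C2-C8 at the saddle, 2.15 Å, is longer than C1-C7, 2.03 Å. For reference, the calculation places C1-C7 at 1.57 Å at the path's end and C2-C8 at 1.57 Å in the path's last minimum.

Bond orders and charges come next: Wiberg bond orders and charges stem from GFN2-xTB. The two new bonds have a C1-C7 bond order of 0.42 at the saddle and a C2-C8 bond order of 0.34. The alkene carbons show a C1-C2 bond order of 1.36. The furan ring has a C7-C6 bond order of 1.27, a C6-C4 bond order of 1.57 and a C4-C8 bond order of 1.30.

Which partner gives up electrons? The furan has given up electron density at the transition state, and the substrate has taken up electron density at the transition state.

The computation gives a 17.2 kcal/mol barrier. For the step as a whole, it has a reaction energy of -11.0 kcal/mol between the separate, relaxed molecules of the two sides. The path was followed from a single starting conformer. The carbonyl group on the alkene lies away from the diene (exo), and the other approach is not told here.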